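Bonds to account for in `[CH:5]#[N+:1][NH-:4].Fc1cccc(C[C:8]#[CH:6])c1>>Fc1cccc(C[c:8]2[nH:4][n:1][cH:5][cH:6]2)c1`: C5-C6 and N4-C8 have to be made. The step drawn here, read from left to right, is a 1,3-dipolar cycloaddition of a nitrile imine to an alkyne. In the nitrile imine, C5 carries one hydrogen and a triple bond to N1, N1 carries the formal positive charge and a single bond to N4, and N4 carries one hydrogen and the formal negative charge. In the alkyne, C6 is the terminal carbon with one hydrogen, and C8 carries a methylene group linking it to a phenyl ring with fluorine meta to that methylene. C5-C6 joins one end of the nitrile imine to the terminal alkyne carbon, and N4-C8 joins the other end to the alkyne carbon bearing the methylene. C5-N1 and C6-C8 are both drawn triple on the left and stand as ring bonds in the product, `Fc1cccc(C[c:8]2[nH:4][n:1][cH:5][cH:6]2)c1`. New in it is a pyrazole ring of five atoms, closed by C5-C6 and N4-C8; there N4 bears its hydrogen, C5 and C6 one hydrogen each, and C8 the methylene with the fluorophenyl group.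

Gas phase, electronic energies, barriers from the complex of the two partners; the geometries come from B3LYP-D3(BJ)/def2-SVP. The barrier of this step: 13.5 kcal/mol at M06-2X/def2-TZVP; 12.2 kcal/mol at ωB97M-V/def2-TZVP; the move, -1.3 kcal/mol. The moves of 121 steps computed alike in its class have the median -1.3 kcal/mol; eight of ten moves range from -1.9 kcal/mol to -0.9 kcal/mol: this step lies inside that span. Take what M06-2X/def2-TZVP gives for the barrier of a next step computed alike, add the class's median, and the result estimates the ωB97M-V/def2-TZVP barrier within an allowance of 0.6 kcal/mol: of the steps counted, eight of ten or more bear that out. Left as it stands, this step's 13.5 kcal/mol at M06-2X/def2-TZVP lies 1.3 kcal/mol from its barrier at ωB97M-V/def2-TZVP; once the median is added the distance is 0.0 kcal/mol (the sum: 12.2 kcal/mol): within the allowance. This step is one of the 121 steps counted.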